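`c1c[c:8]([N:5]=[N+:6]=[N-:9])[n:7]cn1>>c1c[c:8]2[n:5][n:6][n:9][n:7]2cn1`

`Fc1c[c:8]([N:5]=[N+:6]=[N-:9])[n:7]cn1>>Fc1c[c:8]2[n:5][n:6][n:9][n:7]2cn1`

The two reactions shown share their class: either one, taken from left to right as drawn, is an azide-tetrazole ring closure.

The single change is on one ring carbon: where the hydrogen member carries a hydrogen atom, the fluoro member carries a fluorine atom. On the left-hand side of each reaction stands a pyrimidine ring with an open azide chain of N5, N6 and N9 on ring carbon C8. N5 is the chain atom joined to C8, N6 carries a formal plus charge, and N9, the free end, carries a formal minus charge. Ring nitrogen N7 is the neighbour of C8. On the right-hand side stands a fused bicycle with no formal charges. N7-N9 is the new bond, and it closes a five-membered ring of C8, N5, N6, N9 and N7, which shares the C8-N7 edge with the six-membered ring. C8-N5 gains double-bond character. No bond of the left-hand side is gone. The group that differs sits further off, on both sides of each reaction: its carbon is separated from C8 by one ring carbon bearing hydrogen, and it stands across the six-membered ring from N7.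

Gas phase and electronic energy are common to the four reaction energies; lower means more negative or less positive, and a lower member is named only where the two differ by more than 1.0 kcal/mol; at neither level is a structure relaxed again: reactants and products stand as optimised at B3LYP-D3(BJ)/def2-SVP; right-hand side less left-hand side, taken between the reactant and the product, each at its lowest located minimum: that is either member's reaction energy.

For the reaction energy at B3LYP/def2-SVP the calculation returns 4.7 kcal/mol for the hydrogen member and 8.0 kcal/mol for the fluoro member: the hydrogen member is lower in reaction energy by 3.3 kcal/mol.

The hydrogen member's reaction energy at B3LYP-D3(BJ)/def2-SVP amounts to 4.0 kcal/mol, the fluoro member's to 7.3 kcal/mol: the hydrogen member is lower in reaction energy by 3.3 kcal/mol.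

Run the fluoro member's reaction forwards and the hydrogen member's backwards, on paper: the energy of that exchange is the fluoro member's reaction energy less the hydrogen member's.

The step from B3LYP/def2-SVP to B3LYP-D3(BJ)/def2-SVP changes the reaction energy of the hydrogen member by -0.7 kcal/mol and that of the fluoro member by -0.7 kcal/mol: the difference stays at +3.3 kcal/mol, the same to the tenth.

For this class the count runs over 447 pairs, which draw on 391 reactions: signs aside, the median is 0.7 kcal/mol for a reaction energy's shift and 0.1 kcal/mol for a difference's change, and 0.1 kcal/mol bounds the change in eight pairs out of ten; 166 pairs can be ranked at B3LYP/def2-SVP, and at B3LYP-D3(BJ)/def2-SVP the ranking is unchanged in 159, reversed in none and lost, as too close, in 7; the pairs counted for the class include this pair.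

If a pair is a new one of this class, the difference at B3LYP-D3(BJ)/def2-SVP can be put equal to the one at B3LYP/def2-SVP, a rule that is off by 0.1 kcal/mol or less eight times out of ten; the ranking is kept in 159 of 166 ranked pairs; for a single reaction energy the median shift is 0.7 kcal/mol: at least twice a difference's 0.1 kcal/mol; whether either level is right in itself, these counts do not say.

In this pair the difference is the same to the tenth at both settings, within the rule's 0.1 kcal/mol; at B3LYP/def2-SVP as at B3LYP-D3(BJ)/def2-SVP, the lower reaction energy belongs to the hydrogen member.

How often such an estimate holds was counted on some computed cases of the class; for further cases it may hold less often.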